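What happens in the step `C[C@H]1[C@H]([N+](=O)[O-])[C@@H:7]2[C:3](=O)[O:4][C@H:8]1[CH:1]=[CH:2]2>>O=[C:3]=[O:4].C[C@H]1[C@H]([N+](=O)[O-])[CH:7]=[CH:2][CH:1]=[CH:8]1`, and what barrier does it carry? The bonds C7-C3 and C8-O4 have to break, and no bond forms between atoms that were unbonded in the reactant. As drawn, from left to right, this step is a retro-Diels-Alder loss of carbon dioxide from the bicyclic adduct of a 2-pyrone and an alkene. In the reactant `C[C@H]1[C@H]([N+](=O)[O-])[C@H:7]2[CH:2]=[CH:1][C@@H:8]1[O:4][C:3]2=O`, C7 and C8 are bridgehead carbons, each bearing one hydrogen, and three two-atom bridges join them. One bridge is the lactone unit: C3 stands on C7, carries the carbonyl oxygen and is bonded to O4, and O4 stands on C8. Another is the alkene, with C2 on C7, C1 on C8 and a double bond between C2 and C1. The remaining bridge is saturated: the carbon on C7 bears a nitro group and the carbon on C8 bears a methyl group. C7-C2 rises to a double bond, C1-C8 rises to a double bond, and C2-C1 drops to a single bond. O4-C3 rises to a double bond, and C3 ends with two double bonds to oxygen in `O=C=O`. The other product, `C[C@@H]1[CH:8]=[CH:1][CH:2]=[CH:7][C@H]1[N+](=O)[O-]`, is a six-membered carbon ring in which C7 and C8 are now alkene carbons, each bearing one hydrogen. Gas phase, electronic energies, barriers from the reactant at its lowest located minimum; the geometries come from B3LYP-D3(BJ)/def2-SVP. This step's barrier reads 32.3 kcal/mol at B3LYP-D3(BJ)/def2-SVP and 29.8 kcal/mol at B3LYP-D3(BJ)/def2-TZVP, a move by -2.5 kcal/mol. Eight of ten of the 244 steps of its class computed alike show a move between -3.0 kcal/mol and -1.9 kcal/mol, with a median of -2.4 kcal/mol: this step lies inside that span. For a next step of this class computed alike, add the class's median to its barrier at B3LYP-D3(BJ)/def2-SVP and allow 0.6 kcal/mol either way for the barrier at B3LYP-D3(BJ)/def2-TZVP: it held in eight of ten or more of these steps. Taken as it is, this step's barrier at B3LYP-D3(BJ)/def2-SVP misses the one at B3LYP-D3(BJ)/def2-TZVP by 2.5 kcal/mol; with the median added it reads 29.9 kcal/mol and misses by 0.1 kcal/mol: within the allowance. This step is not among the 244 steps counted. With the geometries unchanged, a better level, ωB97M-V/def2-TZVP, gives this step a barrier of 39.1 kcal/mol.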